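Let us read the two molecules before we ask anything of them. The diene is `FC(F)(F)/[CH:6]=[CH:2]/[CH:8]=[CH2:1]`: C6 carries the trifluoromethyl group, C1 is a plain methylene end, and C2 and C8 are the inner carbons. Its partner is `N#C/[CH:3]=[CH:9]/Cl`: C3 carries the cyano group and C9 carries the chlorine. Each end of each molecule is different from the other end, so there are two ways to pair the ends.

Which pairings are these? In the two meta paths C1-C3 forms and C6-C9 forms, which places the trifluoromethyl carbon next to the chlorine-bearing carbon. In the two ortho paths C1-C9 forms and C6-C3 forms, which places the trifluoromethyl carbon next to the cyano-bearing carbon. In every case C8-C2 rises to a double bond, while C1-C8, C2-C6 and the alkene bond between C3 and C9 each drop to a single bond. The reacting atoms form a ring of six atoms at each transition state. Each pairing comes in an endo and an exo shape, so you have four paths, and four products that are six-membered rings with three stereocentres. The endo meta path, written out, is `FC(F)(F)/[CH:6]=[CH:2]/[CH:8]=[CH2:1].N#C/[CH:3]=[CH:9]/Cl>>N#C[C@H:3]1[CH2:1][CH:8]=[CH:2][C@@H:6](C(F)(F)F)[C@@H:9]1Cl`.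

What is open? How long are the two new bonds at each saddle point, how far has the bonding come, and how high is each barrier?

Take the endo meta path to begin. In the optimised structure, C1-C3 at the transition state of the endo meta path, 2.23 Å, and C6-C9, 2.26 Å, are about the same. Before we talk of progress, note that bond orders are Wiberg bond orders in the IAO basis, at B3LYP-D3(BJ)/def2-SVP. On that measure, C6-C9 and C1-C3 are about equally far along at the transition state of the endo meta path, and the calculation assigns a synchronicity of 0.99 at the transition state of the endo meta path.

Now the exo ortho path. Here C1-C9 at the transition state of the exo ortho path, 2.12 Å, is shorter than C6-C3, 2.38 Å, and you find a synchronicity of 0.84 at the transition state of the exo ortho path.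

Turn to the exo meta path. At its saddle point, C1-C3 at the transition state of the exo meta path, 2.31 Å, is longer than C6-C9, 2.19 Å, with a synchronicity of 0.93 at the transition state of the exo meta path.

That leaves the endo ortho path, where C6-C3 at the transition state of the endo ortho path, 2.31 Å, is longer than C1-C9, 2.18 Å, along with a synchronicity of 0.89 at the transition state of the endo ortho path.

Where along the way do these saddle points stand? According to the bond orders, the transition state is early in all four paths. For the exo meta path, on average the two forming bonds stand at 36% of their change in bond order at the transition state of the exo meta path.

Now you need energies, and a convention for them: the level is ωB97M-V/def2-TZVP//B3LYP-D3(BJ)/def2-SVP in the gas phase and the energies are given in electronic energy, unless something else is named; a barrier is counted from the separated molecules. How high are the four barriers? They come out as follows, in rising order of the barrier in electronic energy above the separated molecules at ωB97M-V/def2-TZVP//B3LYP-D3(BJ)/def2-SVP in the gas phase: the exo meta path, 20.7 kcal/mol, and the endo ortho path, 21.3 kcal/mol, and the exo ortho path, 21.3 kcal/mol, and the endo meta path, 21.4 kcal/mol, about the same. Across the four you have a range of 0.7 kcal/mol between the lowest and the highest value of the barrier in electronic energy above the separated molecules at ωB97M-V/def2-TZVP//B3LYP-D3(BJ)/def2-SVP in the gas phase in the series.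

What does each path give back once the ring is closed? The computed result for the endo meta path is a reaction energy on the endo meta path of -46.0 kcal/mol in electronic energy between the separate, relaxed molecules of the two sides at ωB97M-V/def2-TZVP//B3LYP-D3(BJ)/def2-SVP in the gas phase. The endo ortho path has a reaction energy on the endo ortho path of -47.4 kcal/mol in electronic energy between the separate, relaxed molecules of the two sides at ωB97M-V/def2-TZVP//B3LYP-D3(BJ)/def2-SVP in the gas phase.

Set one meta and one ortho path of the same exo shape side by side: the barrier in electronic energy above the separated molecules at ωB97M-V/def2-TZVP//B3LYP-D3(BJ)/def2-SVP in the gas phase of the exo ortho path and that of the exo meta path lie 0.6 kcal/mol apart, which counts as about the same. As for a verdict, the exo meta path and the exo ortho path lie too close to name a winner.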